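Which bonds have to change in `[N-:4]=[N+:3]=[CH2:2].[CH4:5]>>[H]/[N:4]=[N:3]\[CH2:2][CH3:5]`? N4-H5 forms, C2-C5 forms and C5-H5 breaks, and C2-N3 drops to a single bond. Read off the structures, H5 leaves C5 for the terminal nitrogen N4, and C5 joins the methylene carbon C2. In the product, N3 carries an ethyl group made of C2 and C5, and N4 carries the former H5. At the saddle point the reacting atoms form a ring of five atoms: C2, N3, N4, H5 and C5.

That saddle point and the minima on both sides were optimised at B3LYP-D3(BJ)/def2-SVP in gas phase. Every other level is a single point on those same geometries. A careful reader asks what a barrier for this step rests on before quoting one. How far does the number differ when the energy alone is taken at another level, with the structures left as they are? And what is the barrier at each level?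

One convention comes ahead of any number: the level is B3LYP-D3(BJ)/def2-SVP in the gas phase and the energies are given in electronic energy, unless something else is named; a barrier is counted from the separated molecules.

Start with the level that keeps the same basis set. What happens to the barrier there? Going from B3LYP-D3(BJ)/def2-SVP to B3LYP/def2-SVP//B3LYP-D3(BJ)/def2-SVP, in electronic energy in the gas phase, raises the barrier, counted from the separated molecules, by 3.2 kcal/mol. Next comes the level that differs in functional and basis set together. What does that step do to the barrier? Going from B3LYP-D3(BJ)/def2-SVP to ωB97M-V/def2-TZVP//B3LYP-D3(BJ)/def2-SVP, in electronic energy in the gas phase, raises the barrier, counted from the separated molecules, by 2.5 kcal/mol.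

Those are differences, and a reader still has to know the heights themselves. How high is the saddle point at the level of its own optimisation? The calculation gives a barrier of 57.6 kcal/mol in electronic energy above the separated molecules at B3LYP-D3(BJ)/def2-SVP in the gas phase. Now the same question for the level with the same basis set. The answer comes out as a barrier of 60.8 kcal/mol in electronic energy above the separated molecules at B3LYP/def2-SVP//B3LYP-D3(BJ)/def2-SVP in the gas phase. One height is still open. The remaining single point yields a barrier of 60.1 kcal/mol in electronic energy above the separated molecules at ωB97M-V/def2-TZVP//B3LYP-D3(BJ)/def2-SVP in the gas phase.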